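Start with what you can read off the drawing, the groups on and next to the reacting atoms: `C/[CH:8]=[C:5](\C)[C:1](=O)[CH:6]=O>>C[C@@H:8]1[C:1](=O)[C@@:5]1(C)[CH:6]=O`. The steps of one class all share one pattern of changing bonds between the same elements; in this step two carbon-carbon bonds form, a carbon-carbon bond breaks and a carbon-carbon double bond becomes a single bond; the members are steps that start from one molecule, taken from a public data set and computed anew. For the class it counts which bonds change and which of them share an atom, nothing else in the molecule; no member has more than 10 non-hydrogen atoms. What do you see in the reactant? It is an open chain, and C5 and C8 share its carbon-carbon double bond. C8 carries a methyl group and one hydrogen, while C5 carries a methyl group and C1. C1 is a ketone carbon, and its other carbon neighbour is C6, the carbon of a formyl group. You have two carbonyl groups side by side, with the double bond attached directly to C1. Which bonds change? C1-C6 breaks, which parts the two carbonyl carbons. C5-C6 forms, C1-C8 forms, and C5-C8 drops to a single bond. At the saddle point the reacting atoms form a ring of four atoms. And what is new in the product? It has a three-membered ring of C1, C5 and C8. C1 is now a ketone carbon within that ring, C5 bears the formyl group and its methyl group, and C8 bears its methyl group and hydrogen. Both barriers count from the minimum at the reactant end of the path, at B3LYP-D3(BJ)/def2-SVP in the gas phase, with geometries and harmonic frequencies of that level; in this class one molecule passes through the saddle point. The zero-point energy is the vibrational energy left at absolute zero; the saddle point's share less the starting point's is added to the electronic barrier. This step's barrier is 84.3 kcal/mol in electronic energy and 81.5 kcal/mol with zero-point energy: a correction of -2.8 kcal/mol. 257 of this class's steps give a median correction of -2.0 kcal/mol; their middle four fifths span -3.1 kcal/mol to -1.3 kcal/mol; the step told here lies inside that range. With 2.0 kcal/mol taken off, the electronic barrier met the barrier with zero-point energy within 1.1 kcal/mol in at least four of five counted steps; the same serves for a further step of the class. Here: 84.3 kcal/mol less 2.0 kcal/mol leaves 82.3 kcal/mol, against 81.5 kcal/mol computed: 0.8 kcal/mol apart, inside the margin.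

How often such an estimate holds was counted on some computed cases of the class; for further cases it may hold less often.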